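Here is the problem for the board. We take the rearrangement `[H]/N=[C:9]([CH:4]=O)\[CH:6]=[C:2](/C)N>>C[C:2](N)([CH:4]=O)[CH:6]=[C:9]=N`, in which one molecule gives one molecule. How high is the barrier, and how long are C2-C4 and C9-C4 at the transition state? Barriers are counted from the reactant as the data set optimised it on its own; unless something else is named they are given in electronic energy, in the gas phase, at B3LYP-D3/TZVP. Bond orders and charges are ours, at B3LYP-D3(BJ)/def2-SVP on the geometries of the RGD1 data set; the energies are that set's own, at B3LYP-D3/TZVP; the set assigned the saddle point to this reaction with a trained classifier, and it reports no path followed from it at a DFT level.

We begin by reading the reactant. C9 is the imine carbon; it carries the formyl carbon C4 and is joined by a single bond to C6. C6 is joined by a double bond to C2, and C2 carries a methyl group and an amino group. In the product the formyl group sits on C2, which now has four single bonds, and C6 is joined by a double bond to C9, which keeps its double bond to nitrogen.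

So the bookkeeping is short. C2-C4 forms. C9-C4 breaks. C9-C6 rises to a double bond. C2-C6 drops to a single bond. The formyl carbon changes its place across the three-carbon unit C9, C6, C2, and with C4 these atoms close a ring of four at the saddle point.

What do we have to settle? How is C4 held between its two partners at the saddle point, what has become of the two bonds of the carbon backbone there, and what does the whole thing cost?

We take the geometry to open. The calculation gives 1.92 Å for C2-C4 and 1.88 Å for C9-C4 at the transition state.

For the bonding we need a convention: by bond order is meant the Wiberg bond order in the IAO basis, by charge the IAO charge, at B3LYP-D3(BJ)/def2-SVP on the data set's geometries. For the migrating carbon the calculation gives a C2-C4 bond order of 0.49 at the transition state and a C9-C4 bond order of 0.48. On how far each has come: C2-C4 has made 53% of its change in bond order, and C9-C4 has made 50% of its change in bond order. In the backbone the calculation gives a C9-C6 bond order of 1.26 and a C2-C6 bond order of 1.16.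

Do the four changes keep pace with one another? The calculation gives a synchronicity of 0.97 at the transition state. Where does the saddle point lie between the two sides? On that question, this is a central transition state.

Now the energies. What does it cost to hold a formyl carbon between two carbons in a ring of four? The calculation gives a barrier of 85.9 kcal/mol in electronic energy at B3LYP-D3/TZVP in the gas phase (above the reactant as the data set optimised it on its own). How do the two sides stand to each other? The calculation gives a reaction energy of 16.8 kcal/mol in electronic energy at B3LYP-D3/TZVP in the gas phase (between the molecules of the two sides, each as the data set optimised it on its own). For the way back, the calculation gives a 69.1 kcal/mol reverse barrier in electronic energy at B3LYP-D3/TZVP in the gas phase (above the product as the data set optimised it on its own).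

In short: a barrier of 85.9 kcal/mol in electronic energy at B3LYP-D3/TZVP in the gas phase (above the reactant as the data set optimised it on its own); C2-C4 at 1.92 Å and C9-C4 at 1.88 Å at the transition state.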